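Given the step `C/[N+:3]([CH2-:2])=[CH:9]\C#N.C[C:7](C=O)=[CH2:5]>>C[N:3]1[CH2:2][CH2:5][C@@:7](C)(C=O)[C@@H:9]1C#N`, what does each side hold, which bonds are new, and where does the step stand in its class?

The left-hand molecule has a methyl group on N3, which carries the positive formal charge. Bonded to N3 is C2, a methylene end with the negative formal charge, and double-bonded to N3 is C9, which bears one hydrogen and a cyano group. The second molecule has a methylene end, C5, double-bonded to C7, and C7 bears a methyl group and a formyl group. As drawn, from left to right, this step is a 1,3-dipolar cycloaddition of an azomethine ylide to an alkene.

On the product side two bonds are new: C9-C7 forms and C2-C5 forms. No bond breaks. C7-C5 drops to a single bond, and the link between N3 and C9 is drawn single too. The product carries neither formal charge. The two new bonds join the molecules at both ends, so a saturated five-membered ring closes, made up of N3, C2, C5, C7 and C9. In the product, C7 has four carbon neighbours: C5, C9, the methyl carbon and the formyl carbon. C9 has N3, C7, the cyano carbon and its hydrogen. Both are drawn as stereocentres with a set configuration.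

By reaction energy is meant the difference between the separate, relaxed molecules of the two sides; both levels are run on one set of geometries, from B3LYP-D3(BJ)/def2-SVP; the comparison is of electronic energies in the gas phase. The reaction energy of this step is -43.4 kcal/mol at B3LYP/def2-SVP, -52.1 kcal/mol at B3LYP-D3(BJ)/def2-SVP, a shift of -8.7 kcal/mol. Within the class, over 449 counted steps, the same change of level shifts the reaction energy by -8.0 kcal/mol in the median, by -9.3 kcal/mol to -6.5 kcal/mol in eight of ten; this step, one of those counted, lies inside that span. On a further step of the class, its reaction energy at B3LYP/def2-SVP less 8.0 kcal/mol stands for the one at B3LYP-D3(BJ)/def2-SVP, with a margin of 1.5 kcal/mol, that span's farthest reach from its median; the margin is on the shift between the two levels alone, not on how accurate either level is. Applied to this step, the rule turns -43.4 kcal/mol into -51.4 kcal/mol (less 8.0 kcal/mol), where B3LYP-D3(BJ)/def2-SVP gives -52.1 kcal/mol, a gap of 0.7 kcal/mol, inside the margin. On the same geometries the more reliable ωB97M-V/def2-TZVP gives this step a reaction energy of -60.3 kcal/mol.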